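`C[Si](C)(C)C[Si:9](C)(C)[CH2:4][C:7]#[N:6]`

At the reactant end of the path, Si9 is bonded to C4, and C4 is bonded to C7, the carbon of the cyano group. The step as drawn, with labels on the reacting atoms, is `C[Si](C)(C)C[Si:9](C)(C)[CH2:4][C:7]#[N:6]>>C[Si](C)(C)C[Si:9](C)(C)[N:6]=[C:7]=[CH2:4]`.

The step drawn here, read from left to right, is a 1,3 shift of silicon from carbon to nitrogen in alpha-silyl nitriles.

Take the left side of the drawing atom by atom. Si9 carries two methyl groups, the methylene C4, and a second methylene that links it to another silicon with three methyl groups of its own. C4 holds two hydrogens besides Si9 and C7, and C7 is triple-bonded to N6. On the right side, Si9 stands on N6, and the chain N6, C7, C4 is a run of two double bonds that ends in a methylene group. So Si9 has to pass from one end of a three-atom chain to the other. Si9-C4 breaks and Si9-N6 forms. In the same step, C4-C7 rises to a double bond and C7-N6 drops to a double bond. The second silicon, its three methyl groups and the linking methylene appear unchanged on both sides of the drawing.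

To follow this along the path, two conventions come in here. What follows is electronic energy at B3LYP-D3(BJ)/def2-SVP in the gas phase, with each barrier counted from the minimum at the reactant end of the path, wherever nothing else is named. The bond orders are of Wiberg's kind, in the IAO basis.

The atoms to watch are Si9, C4 and N6, and the two bonds to compare are Si9-C4 and Si9-N6. 1% into the stretch of the path in which the bonds change, the electronic energy at B3LYP-D3(BJ)/def2-SVP in the gas phase stands at 21.2 kcal/mol above the minimum at the reactant end of the path; Si9-N6 is 2.98 Å long (bond order 0.03), Si9-C4 is 1.98 Å long (0.71).

How high is the climb for Si9 on its way from C4 to N6? The calculation finds a 53.7 kcal/mol barrier at B3LYP-D3(BJ)/def2-SVP in the gas phase, in electronic energy, above the minimum at the reactant end of the path. Beside it stands a 51.3 kcal/mol barrier at ωB97M-V/def2-TZVP//B3LYP-D3(BJ)/def2-SVP in the gas phase, in electronic energy, above the minimum at the reactant end of the path.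

Where on the way does the transition state lie? 42% of the stretch of the path in which the bonds change lies before the transition state.

And how far have the two bonds on Si9 changed at that saddle point? At the transition state the two forming and breaking bonds stand, on average, at 47% of their change in bond order; under 40% counts as early and over 60% as late, so it is central; the per cent of the stretch measures something else, the place on the way.

Do Si9-C4 and Si9-N6 change together, or one after the other? Along the path Si9-N6 lags behind Si9-C4. In figures, Si9-C4 has made half of its change by 30% of the stretch of the path in which the bonds change, and Si9-N6 has made half of its change by 57% of that stretch. Along the path the bonds change in one stage.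

Look once again at Si9, now with N6 as its neighbour in the drawing of the right side. 75% into the stretch of the path in which the bonds change, the electronic energy at B3LYP-D3(BJ)/def2-SVP in the gas phase stands at 29.2 kcal/mol above the minimum at the reactant end of the path; Si9-N6 is 1.89 Å long (bond order 0.61), Si9-C4 is 2.94 Å long (0.04). From the point at 75% of that stretch the energy has 21.9 kcal/mol yet to fall to the minimum at the product end of the path. The step as a whole has a 7.3 kcal/mol reaction energy at B3LYP-D3(BJ)/def2-SVP in the gas phase, in electronic energy, between the minima at the two ends of the path.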